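`c1ccc([C:8]#[N+:3][S-:6])cc1.c1cncc(C[C:5]#[CH:7])c1>>c1ccc(-[c:8]2[n:3][s:6][cH:7][c:5]2Cc2cccnc2)cc1`

`c1ccc([C:8]#[N+:3][S-:6])cc1.COC(=O)CC[C:5]#[CH:7]>>COC(=O)CC[c:5]1[c:8](-c2ccccc2)[n:3][s:6][cH:7]1`

Each of the two reactions drawn here, read from left to right, is a 1,3-dipolar cycloaddition of a nitrile sulfide to an alkyne.

What stays the same in both reactions is the nitrile sulfide, benzonitrile sulfide: a phenyl ring on C8, the C8-N3 triple bond, and sulfur S6 on the end of the chain, drawn with a plus charge on N3 and a minus charge on S6. The working end of the alkyne is also the same: a terminal triple bond, C5-C7, with a hydrogen on C7 and a carbon side chain on C5. Two bonds form, C8-C5 and S6-C7, and none breaks. The drawn triple bonds C8-N3 and C5-C7 both end up as bonds of the new ring.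

The side chain is where the two part company. In the 3-pyridyl member, C5 carries a methylene, and that methylene carries a pyridine ring. In the (methoxycarbonyl)methyl member, C5 carries the same methylene, and that methylene carries a second methylene ending in a methyl ester. That is the one change, and it sits not on a reacting atom but on a neighbour of one: the methylene stands between it and C5.

The products are isothiazoles, each with a five-membered ring of sulfur, nitrogen and three carbons, the sulfur and nitrogen bonded to each other. On that ring the phenyl stands on C8, the side chain on C5, and a hydrogen on C7, which is bonded to S6.

The level and the medium stay the same throughout: B3LYP-D3(BJ)/def2-SVP, in the gas phase; two barriers that lie 1.0 kcal/mol or less apart count as too close to call; the geometries come from B3LYP-D3(BJ)/def2-SVP for both kinds of energy, the harmonic frequencies from the same level; for either member a barrier is the height above the separated molecules; a free energy here means 298.15 K and an ideal gas at 1 atm for every molecule; at the saddle point the two molecules move as one: of two molecules' translation and rotation only one molecule's is left, and the free energy counts that loss where the electronic energy does not.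

The 3-pyridyl member comes to a barrier of 4.4 kcal/mol in electronic energy, the (methoxycarbonyl)methyl member to one of 7.3 kcal/mol; the 3-pyridyl member's is the lower by 2.9 kcal/mol.

For the 3-pyridyl member the barrier in free energy is 19.0 kcal/mol, for the (methoxycarbonyl)methyl member it is 21.6 kcal/mol; the 3-pyridyl member's is the lower by 2.6 kcal/mol.

With the change of the kind of energy the 3-pyridyl member's barrier moves by +14.6 kcal/mol and the (methoxycarbonyl)methyl member's by +14.3 kcal/mol; the gap, the (methoxycarbonyl)methyl member's barrier less the 3-pyridyl member's, goes from +2.9 kcal/mol to +2.6 kcal/mol: a move of 0.3 kcal/mol.

Over 343 counted pairs, made of 273 reactions of this class, a barrier's move has a median size of 11.8 kcal/mol, a gap's move one of 0.4 kcal/mol, and eight of ten gaps move by no more than 1.0 kcal/mol; of the 116 pairs whose gap is called in electronic energy, the order in free energy is the same in 84, the reverse in none and too close to call in 32; the count takes in this pair too.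

For a further pair of this class, carry the gap over from electronic energy to free energy unchanged and allow 1.0 kcal/mol, which covers eight cases of ten; a barrier by itself moves by 11.8 kcal/mol in the median, at least twice as far as a gap (0.4 kcal/mol); the 1.0 kcal/mol comes from the spread of the gaps' moves and says nothing of the error of the harmonic treatment.

For this pair the gap's move is 0.3 kcal/mol: within the 1.0 kcal/mol that covers eight cases of ten; the 3-pyridyl member has the lower barrier in electronic energy and in free energy alike: the order holds.

How often such an estimate holds was counted on some computed cases of the class; for further cases it may hold less often.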